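As drawn, an acyl group sits on oxygen at one end of a carbon chain and a methyl-bearing imine nitrogen stands at the other end: `CN(C)[C:5](=O)[O:9]/[CH:8]=[CH:2]\[CH:1]=[N:7]\C>>CN(C)[C:5](=O)[N:7](C)/[CH:1]=[CH:2]\[CH:8]=[O:9]`.

The step drawn here, read from left to right, is a 1,5-shift of an acyl group from oxygen to nitrogen.

What sits at the oxygen end? O9 bears the acyl group through C5, a carbonyl carbon that also bears its own carbonyl oxygen and a dimethylamino group. The other bond from O9 goes to C8, which carries one hydrogen. The reactant is thus a carbamate of an enol.

What links O9 to N7? Three carbons do: C8, C2 and C1, each with one hydrogen. C8 is double-bonded to C2, C2 is single-bonded to C1, and C1 is double-bonded to N7. Across the C2-C8 double bond, O9 and C1 stand cis. N7 bears a methyl group, drawn trans to C2 across the N7-C1 double bond. The molecule has no ring and no formal charge.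

Which sigma links are made and lost? The new bond is N7-C5, and O9-C5 breaks. The bonds from C5 to its carbonyl oxygen and to the dimethylamino nitrogen stand as drawn on both sides.

What happens along the chain? C1-C2 rises to a double bond, and C8-O9 rises to a double bond. N7-C1 drops to a single bond, and C2-C8 drops to a single bond.

What is new in the product? C8 is now an aldehyde carbon, with O9 as its carbonyl oxygen. N7 now bears C5, its methyl group and C1, and C5 bears two nitrogens, which makes a urea. Across the new C1-C2 double bond, N7 and C8 stand cis.

Both barriers count from the reactant at its lowest located minimum, at B3LYP-D3(BJ)/def2-SVP, with geometries and harmonic frequencies of that level, as an ideal gas at 298.15 K and 1 atm; in this class one molecule passes through the saddle point.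

Added here are the changes in zero-point energy and thermal enthalpy and the entropy term, which is minus the temperature times the change in entropy.

18.6 kcal/mol in electronic energy, 20.6 kcal/mol in free energy: a correction of +2.0 kcal/mol.

The entropy term alone comes to +3.3 kcal/mol: a single molecule keeps its translation and nearly all its rotation on the way to the saddle point.

Over 96 counted reactions of the class: a median of +2.0 kcal/mol, +1.2 kcal/mol to +2.5 kcal/mol for four in five; here it lies inside that range.

A margin of 0.8 kcal/mol around the electronic barrier plus 2.0 kcal/mol took in at least four in five of these reactions: keep it for a further reaction.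

Here: 20.6 kcal/mol by the sum, 20.6 kcal/mol by the calculation: 0.0 kcal/mol apart, inside the margin.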